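On seeing `CC[C@@H:3]([OH:8])[CH2:2][OH:1]`, the forecaster thought of a ring of six reacting atoms, O1, H1, H8, O8, C3 and C2, around which the bonding would shift. The structures themselves say what must change. In the reactant, C3 carries an ethyl group and the hydroxyl group made of O8 and H8, while C2 carries the hydroxyl group made of O1 and H1. In the products, `CC[CH:3]=[O:8]`, `[CH2:2]=[O:1]` and `[H][H]`, C3 and C2 are no longer bonded, each oxygen has given up its hydrogen, and the two hydrogens are bonded to one another. Three bonds break, O8-H8, O1-H1 and C3-C2, and one bond forms, H8-H1. C3-O8 rises to a double bond, and C2-O1 rises to a double bond as well.

The forecaster reasoned that two strong bonds from oxygen to hydrogen and a carbon-carbon bond would all be weakened at the saddle point, while the new bonds would be only partly made there. It reasoned that the ethyl group on C3 would help the developing carbonyl group only slightly and would take no part in the change. The forecaster judged that the unsubstituted C2 would offer nothing that helps. A high barrier was therefore expected for this loss of dihydrogen. For the geometry, the forecaster pictured the new bond between the two hydrogens as partly made, and expected it to be clearly longer than in dihydrogen itself. The bonds from oxygen to hydrogen should, in the forecaster's view, be stretched noticeably beyond their resting length. The forecaster argued that bond making and bond breaking would be shared evenly around the ring, and it reasoned that the transition state should therefore stand centrally between the two sides.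

The saddle point and the energies at B97-D3/def2-mSVP are those of the data set of Grambow, Pattanaik and Green: electronic energies in the gas phase, each side as the set optimised it, the molecules of a side together as one complex. The set checked that the motion of the imaginary mode fits the bonds that change and reports no path followed down from the saddle point. Bond orders (Wiberg, IAO basis) and IAO charges are ours, at B3LYP-D3(BJ)/def2-SVP on the set's geometries, as is any energy named at that level.

The geometry comes before the energies, and the new bond is the natural place to begin. The optimised saddle point has H8-H1 measuring 0.88 Å at the transition state, to be set beside H8-H1 measuring 0.75 Å in the products' complex. On this distance, the blind forecast of 1.05 Å for H8-H1 at the transition state is 0.17 Å longer than the calculated value. The next bond to ask about is the one that holds H8 in the diol. The calculation finds O8-H8 measuring 0.98 Å in the reactant and O8-H8 measuring 1.37 Å at the transition state. The forecast of 1.30 Å for O8-H8 is 0.07 Å shorter than the calculated value and counts as a hit. The second hydroxyl group can be read in the same two pictures, with O1-H1 measuring 0.97 Å in the reactant and O1-H1 measuring 1.38 Å at the transition state. The carbon-carbon bond closes the ring of six atoms; it shows C3-C2 measuring 1.53 Å in the reactant and C3-C2 measuring 2.11 Å at the transition state.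

Bond orders tell how much bonding remains at these distances. Around the hydrogens, the saddle point carries a bond order of 0.49 for H8-H1, a bond order of 0.34 for O8-H8 and a bond order of 0.34 for O1-H1. For the two hydroxyl groups, at the transition state, O1-H1 and O8-H8 are about equally far along. The carbon skeleton has a bond order of 0.40 for C3-C2 at the transition state, and the two carbon-oxygen bonds have a bond order of 1.47 for C3-O8 and a bond order of 1.51 for C2-O1. The charges on the departing hydrogens can be compared between the two pictures: H8 bears 0.34 e on H8 in the reactant and 0.10 e on H8 at the transition state. Its partner bears 0.34 e on H1 in the reactant and 0.09 e on H1 at the transition state.

What remains is the position of the saddle point between the two sides. Expressed as shares of the whole change, H8-H1 has made 49% of its change in bond order, and C3-C2 has made 60% of its change in bond order. Over the whole set, on average the four forming and breaking bonds stand at 57% of their change in bond order. As to where that places the structure, the blind forecast that the transition state would be central holds: the transition state is central.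

The energies come last. Between the diol and the three products the calculation gives a reaction energy of 23.7 kcal/mol. For the way back there is a 47.8 kcal/mol reverse barrier above the products' complex. In the forward direction the saddle point means a barrier of 71.5 kcal/mol above the reactant. For that height, the blind forecast of 71.0 kcal/mol for the barrier lies 0.5 kcal/mol under the calculated value and counts as a hit.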